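Student: How far does the barrier of this rearrangement depend on the level at which it is evaluated?

Tutor: Begin with the ring of atoms in which the bonds change, and trace it in `CN(C)[C:9](=[CH2:8])[O:2][CH2:6]/[CH:4]=[CH:1]/C#N`. Going round, the atoms are C8, C9, O2, C6, C4 and C1. In the reactant this is an open chain: C8 is a methylene end doubly bonded to C9, C9 carries the dimethylamino group and O2, O2 is tied to the methylene C6, C6 is singly bonded to C4, and C4 is doubly bonded to C1, which bears the cyano group. The two ends of the chain, C8 and C1, are unbonded.

Now read the product, `CN(C)[C:9]([CH2:8][C@@H:1](C#N)[CH:4]=[CH2:6])=[O:2]`. C8-C1 forms, which joins the two ends. O2-C6 breaks, which opens the chain on the opposite side. C9-O2 rises to a double bond, giving an amide carbonyl. C6-C4 rises to a double bond, giving a vinyl group. C8-C9 drops to a single bond. C4-C1 drops to a single bond, and C1 becomes a stereocentre carrying the cyano group. All six changes belong to the same step, and at the saddle point the reacting atoms form a ring of six atoms in a chair shape.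

The saddle point and the minima on both sides were optimised at B3LYP-D3(BJ)/def2-SVP; every other level is a single point on those geometries. A word on convention: energies are given in electronic energy at B3LYP-D3(BJ)/def2-SVP in the gas phase, unless something else is named, and a barrier is counted from the reactant at its lowest located minimum.

What does leaving the geometry's own level do to the barrier? Take the levels one name after another. To start, in electronic energy in the gas phase, the change from B3LYP-D3(BJ)/def2-SVP to M06-2X/6-311+G(d,p)//B3LYP-D3(BJ)/def2-SVP raises the barrier, counted from the reactant at its lowest located minimum, by 5.2 kcal/mol. Next, in electronic energy in the gas phase, the change from B3LYP-D3(BJ)/def2-SVP to ωB97X-D/def2-SVP//B3LYP-D3(BJ)/def2-SVP raises the barrier, counted from the reactant at its lowest located minimum, by 6.6 kcal/mol. With the other basis set under that same name, in electronic energy in the gas phase, the change from B3LYP-D3(BJ)/def2-SVP to ωB97X-D/6-311+G(d,p)//B3LYP-D3(BJ)/def2-SVP raises the barrier, counted from the reactant at its lowest located minimum, by 4.7 kcal/mol. Finally, in electronic energy in the gas phase, the change from B3LYP-D3(BJ)/def2-SVP to ωB97M-V/def2-TZVP//B3LYP-D3(BJ)/def2-SVP raises the barrier, counted from the reactant at its lowest located minimum, by 5.8 kcal/mol.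

How high, then, is the barrier itself in each case? The starting value is a barrier of 21.0 kcal/mol in electronic energy above the reactant at its lowest located minimum at B3LYP-D3(BJ)/def2-SVP in the gas phase. The single point that opens the series yields a barrier of 26.2 kcal/mol in electronic energy above the reactant at its lowest located minimum at M06-2X/6-311+G(d,p)//B3LYP-D3(BJ)/def2-SVP in the gas phase. Then comes a barrier of 27.5 kcal/mol in electronic energy above the reactant at its lowest located minimum at ωB97X-D/def2-SVP//B3LYP-D3(BJ)/def2-SVP in the gas phase. Its partner is a barrier of 25.7 kcal/mol in electronic energy above the reactant at its lowest located minimum at ωB97X-D/6-311+G(d,p)//B3LYP-D3(BJ)/def2-SVP in the gas phase. The series closes with a barrier of 26.7 kcal/mol in electronic energy above the reactant at its lowest located minimum at ωB97M-V/def2-TZVP//B3LYP-D3(BJ)/def2-SVP in the gas phase.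

And what of the energy between the two sides? The geometry's own level has a reaction energy of -29.9 kcal/mol in electronic energy between the separate, relaxed molecules of the two sides at B3LYP-D3(BJ)/def2-SVP in the gas phase. In the same order of levels, the calculation finds a reaction energy of -30.7 kcal/mol in electronic energy between the separate, relaxed molecules of the two sides at M06-2X/6-311+G(d,p)//B3LYP-D3(BJ)/def2-SVP in the gas phase. After it stands a reaction energy of -32.5 kcal/mol in electronic energy between the separate, relaxed molecules of the two sides at ωB97X-D/def2-SVP//B3LYP-D3(BJ)/def2-SVP in the gas phase. Then there is a reaction energy of -33.4 kcal/mol in electronic energy between the separate, relaxed molecules of the two sides at ωB97X-D/6-311+G(d,p)//B3LYP-D3(BJ)/def2-SVP in the gas phase. The remaining single point returns a reaction energy of -31.8 kcal/mol in electronic energy between the separate, relaxed molecules of the two sides at ωB97M-V/def2-TZVP//B3LYP-D3(BJ)/def2-SVP in the gas phase.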